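Start from the drawing: `COC(=O)[c:7]1c(=O)o[cH:9][cH:5][cH:4]1.C/[CH:3]=[CH:1]/[N+](=O)[O-]>>COC(=O)[C@@:7]12C(=O)O[C@@H:9]([CH:5]=[CH:4]1)[C@H:3](C)[C@H:1]2[N+](=O)[O-]`. C7 carries the ester group and sits next to the ring carbonyl, C9 is bonded to the ring oxygen, C1 carries the nitro group and C3 the methyl group. C7-C1 and C9-C3 are the two new bonds. C1-C3, C4-C7 and C5-C9 drop to single bonds and C4-C5 rises to a double bond.

As drawn, from left to right, this step is a Diels-Alder reaction of a 2-pyrone with an alkene.

The forecaster reasoned that the nitro group on C1 should speed the addition. It expected the ester group on C7 and the lactone carbonyl to work against that. The forecaster expected a further cost from the delocalization lost in the pyrone ring. A quaternary centre forming at C7 and the methyl group on C3 should add to that cost. The forecaster concluded that the barrier would lie a little above that of a plain addition. Two sigma bonds in place of two pi bonds should release a good deal of energy. The forecaster thought that the bicyclic lactone, the lost delocalization and the two substituents on adjacent carbons would take back a large share of that.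

Now the energies. For these notes, energies are given in electronic energy at ωB97M-V/def2-TZVP//B3LYP-D3(BJ)/def2-SVP in the gas phase, unless something else is named, and a barrier is counted from the separated molecules. The saddle point comes out with a barrier of 17.8 kcal/mol in electronic energy above the separated molecules at ωB97M-V/def2-TZVP//B3LYP-D3(BJ)/def2-SVP in the gas phase. The blind forecast of 22.0 kcal/mol for the barrier in electronic energy above the separated molecules at ωB97M-V/def2-TZVP//B3LYP-D3(BJ)/def2-SVP in the gas phase was 4.2 kcal/mol too high.

Same saddle point, other kinds of energy. With the vibrational ground state included, the calculation has a barrier of 19.4 kcal/mol in electronic energy with zero-point energy above the separated molecules at ωB97M-V/def2-TZVP//B3LYP-D3(BJ)/def2-SVP in the gas phase. Next comes a barrier of 18.6 kcal/mol in enthalpy above the separated molecules at ωB97M-V/def2-TZVP//B3LYP-D3(BJ)/def2-SVP in the gas phase. The step to free energy brings a barrier of 34.2 kcal/mol in free energy (harmonic, 1 atm) above the separated molecules at ωB97M-V/def2-TZVP//B3LYP-D3(BJ)/def2-SVP in the gas phase. The treatment of low modes after Grimme gives each vibration an entropy between that of a harmonic oscillator and that of a free rotor, closer to the rotor the softer the vibration, while zero-point energy and enthalpy stay harmonic. That treatment gives a barrier of 34.3 kcal/mol in free energy (low modes after Grimme, 1 atm) above the separated molecules at ωB97M-V/def2-TZVP//B3LYP-D3(BJ)/def2-SVP in the gas phase. The other standard state gives a barrier of 32.3 kcal/mol in free energy (harmonic, 1 M) above the separated molecules at ωB97M-V/def2-TZVP//B3LYP-D3(BJ)/def2-SVP in the gas phase, and with both changes the saddle point has a barrier of 32.4 kcal/mol in free energy (low modes after Grimme, 1 M) above the separated molecules at ωB97M-V/def2-TZVP//B3LYP-D3(BJ)/def2-SVP in the gas phase.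

Keeping the geometries and changing the method, the barrier in electronic energy above the separated molecules in the gas phase, always with the saddle point and the minima on both sides as optimised at B3LYP-D3(BJ)/def2-SVP, comes to 12.2 kcal/mol at B3LYP-D3(BJ)/def2-SVP, 12.9 kcal/mol at M06-2X/6-31G(d), 18.0 kcal/mol at M06-2X/def2-TZVP, 15.3 kcal/mol at PBE0-D3(BJ)/def2-TZVP and 17.8 kcal/mol at ωB97M-V/def2-TZVP. In electronic energy in the gas phase, the change from B3LYP-D3(BJ)/def2-SVP to M06-2X/6-31G(d)//B3LYP-D3(BJ)/def2-SVP moves the barrier, counted from the separated molecules, by 0.7 kcal/mol, which counts as about the same. Then, in electronic energy in the gas phase, the change from B3LYP-D3(BJ)/def2-SVP to M06-2X/def2-TZVP//B3LYP-D3(BJ)/def2-SVP raises the barrier, counted from the separated molecules, by 5.8 kcal/mol. For the remaining comparison, in electronic energy in the gas phase, the change from B3LYP-D3(BJ)/def2-SVP to PBE0-D3(BJ)/def2-TZVP//B3LYP-D3(BJ)/def2-SVP raises the barrier, counted from the separated molecules, by 3.1 kcal/mol.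

Continuum solvent comes last: going from the gas phase to a conductor-like polarizable continuum model of acetonitrile at B3LYP-D3(BJ)/def2-SVP, in electronic energy, raises the barrier, counted from the separated molecules, by 2.3 kcal/mol, and going from the gas phase to the SMD (solvation model based on density) continuum model of acetonitrile at B3LYP-D3(BJ)/def2-SVP, in electronic energy, raises the barrier, counted from the separated molecules, by 1.3 kcal/mol. With the other solvent, going from the gas phase to a conductor-like polarizable continuum model of toluene at B3LYP-D3(BJ)/def2-SVP, in electronic energy, raises the barrier, counted from the separated molecules, by 1.3 kcal/mol, and going from the gas phase to the SMD (solvation model based on density) continuum model of toluene at B3LYP-D3(BJ)/def2-SVP, in electronic energy, raises the barrier, counted from the separated molecules, by 1.6 kcal/mol.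

Now where the step leads. The path has a -22.7 kcal/mol reaction energy in electronic energy between the minima at the two ends of the path at ωB97M-V/def2-TZVP//B3LYP-D3(BJ)/def2-SVP in the gas phase. The calculation also has a -14.3 kcal/mol reaction energy in electronic energy between the minima at the two ends of the path at B3LYP-D3(BJ)/def2-SVP in the gas phase. The step shows a -31.4 kcal/mol reaction energy in electronic energy between the separate, relaxed molecules of the two sides at ωB97M-V/def2-TZVP//B3LYP-D3(BJ)/def2-SVP in the gas phase. The blind forecast of -14.0 kcal/mol for the reaction energy in electronic energy between the separate, relaxed molecules of the two sides at ωB97M-V/def2-TZVP//B3LYP-D3(BJ)/def2-SVP in the gas phase was 17.4 kcal/mol too high.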